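Let me start with what the forecaster could see, and what it had no access to. It saw the two structures, the list of bonds that change, the method and the medium. It saw no number from the calculation. I put myself in the same seat for a moment and read the drawing.

The reactant is `CC1=C(C)C(=O)[C@@H](C)N1`, with labels `C[C:6]1=[C:2](C)N[C@H:7](C)[C:5]1=O`. It is a five-membered ring. Going round, I find nitrogen, then C7 with its methyl group, then the carbonyl carbon C5, then C6, then C2, and back to nitrogen. C6 and C2 are joined by a double bond, and each carries a methyl group. The product is `CC(=C=O)[C@@]1(C)N[C@@H]1C`, with labels `C[C:6](=[C:5]=O)[C@@:2]1(C)N[C@@H:7]1C`. Here nitrogen, C7 and C2 make a three-membered ring. C5 has left the ring and sits in a cumulated unit with C6 on one side and oxygen on the other.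

What must happen, then? C7-C5 breaks. C7-C2 forms. C5-C6 rises to a double bond. C2-C6 drops to a single bond. C7 lets go of one carbon and takes hold of another, and nitrogen stays attached to both C7 and C2 throughout. The reacting atoms C7, C5, C6 and C2 form a ring of four atoms at the saddle point. That much is plain from the drawing.

Now the forecast. The forecaster pictured the step as a shift of C7 from the carbonyl carbon onto the alkene carbon. It reasoned that the reverse closure should be easy and strongly favourable, so this direction should cost a great deal of energy. The barrier was therefore expected to be high. The forecaster thought that nitrogen and the methyl group on C2 would steady positive character growing at C2. It thought that the methyl group on C7 would make C7 a fair migrating carbon. The forecaster argued that the conjugation of C6 with C5 would help C5 to go over into the cumulated unit. Even so, the forecaster concluded that the transition state should look like the product. The old bond of C7 should then be long and almost gone, and the new bond should already be formed to a good part. It expected a bridging C7 with two unequal partial bonds, the new one being the tighter of the two.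

I commit to that picture and turn to the geometry. I take the new bond to begin with. The optimised saddle point has a C7-C2 distance of 1.90 Å at the transition state, against a C7-C2 distance of 1.49 Å at the product end of the path. On this length: the blind forecast of 1.75 Å for C7-C2 at the transition state is 0.15 Å shorter than the calculated value and counts as a hit.

Next the bond that C7 gives up. It starts from a C7-C5 distance of 1.55 Å at the reactant end of the path, and the saddle point shows a C7-C5 distance of 2.21 Å at the transition state. The forecast of 2.10 Å for C7-C5 is 0.11 Å shorter than the calculated value and counts as a hit.

How far along is the electronic change? A word on the scheme: bond orders are Wiberg bond orders in the IAO basis and charges are IAO charges, at B3LYP-D3(BJ)/def2-SVP. By that count, C7-C2 stands at 52% of its change in bond order at the transition state, and C7-C5 stands at 70% of its change in bond order. For the pair, the two forming and breaking bonds have made 61% of their change in bond order on average. The two bonds inside the carbon chain stand at a bond order of 1.52 for C5-C6 and a bond order of 1.11 for C2-C6. As to where the saddle point lies on the path, the blind forecast that the transition state would be late holds: the transition state is late.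

I also want to know whether anything hides between the two ends. In the calculation, the path has a single stage.

Only the energy is left. The convention comes now: unless something else is named, an energy here is an electronic energy at ωB97M-V/def2-TZVP on geometries from B3LYP-D3(BJ)/def2-SVP in the gas phase, and a barrier is counted from the minimum at the reactant end of the path. The product side lies at a 43.7 kcal/mol reaction energy in electronic energy between the minima at the two ends of the path at ωB97M-V/def2-TZVP//B3LYP-D3(BJ)/def2-SVP in the gas phase. For the climb I look at the other functionals as a check. One of them gives a 90.0 kcal/mol barrier in electronic energy above the minimum at the reactant end of the path at B3LYP-D3(BJ)/def2-SVP in the gas phase. Another yields an 88.8 kcal/mol barrier in electronic energy above the minimum at the reactant end of the path at M06-2X/def2-TZVP//B3LYP-D3(BJ)/def2-SVP in the gas phase. The value I am after is an 89.5 kcal/mol barrier in electronic energy above the minimum at the reactant end of the path at ωB97M-V/def2-TZVP//B3LYP-D3(BJ)/def2-SVP in the gas phase. For the height of the climb, the blind forecast of 50.0 kcal/mol for the barrier in electronic energy above the minimum at the reactant end of the path at ωB97M-V/def2-TZVP//B3LYP-D3(BJ)/def2-SVP in the gas phase lies 39.5 kcal/mol under the calculated value.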